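`c1ccc([N+:6](=[CH2:1])[O-:9])cc1.COB(OC)[C:5]#[CH:2]`

Nitrogen N6 of the nitrone carries a phenyl ring, the oxygen O9 and a bare methylene end, C1. In the alkyne partner, C5 bears boron with its two methoxy groups, and C2 bears only hydrogen. The step as drawn is `c1ccc([N+:6](=[CH2:1])[O-:9])cc1.COB(OC)[C:5]#[CH:2]>>COB(OC)[C:5]1=[CH:2][O:9][N:6](c2ccccc2)[CH2:1]1`.

The step drawn here, read from left to right, is a 1,3-dipolar cycloaddition of a nitrone to an alkyne.

C1-C5 and O9-C2 are the two new bonds, C1-N6 drops to a single bond, and C5 and C2 stay joined by a double bond in a ring of five atoms.

From these structures the forecaster reasoned that the boron group would act as an acceptor through its empty orbital. It reasoned that the phenyl group should stabilise the nitrone somewhat and raise the barrier a little. It thought that the linear triple bond must bend, and it expected the acceptor on boron to compensate. The forecaster reasoned that pi bonds would be traded for sigma bonds, and it expected the boron group to stay conjugated with the remaining double bond. It judged the step to be exothermic.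

For what comes next, unless something else is named, an energy here is an electronic energy at ωB97M-V/def2-TZVP on geometries from B3LYP-D3(BJ)/def2-SVP in the gas phase and a barrier is counted from the separated molecules. The calculation finds a barrier of 6.3 kcal/mol above the separated molecules, in electronic energy at ωB97M-V/def2-TZVP//B3LYP-D3(BJ)/def2-SVP in the gas phase. The blind forecast of 15.0 kcal/mol for the barrier in electronic energy above the separated molecules at ωB97M-V/def2-TZVP//B3LYP-D3(BJ)/def2-SVP in the gas phase came out 8.7 kcal/mol too high.

The same saddle point can be quoted in other kinds of energy. Vibrations enter with a barrier of 7.6 kcal/mol above the separated molecules, in electronic energy with zero-point energy at ωB97M-V/def2-TZVP//B3LYP-D3(BJ)/def2-SVP in the gas phase. Thermal terms bring a barrier of 7.2 kcal/mol above the separated molecules, in enthalpy at ωB97M-V/def2-TZVP//B3LYP-D3(BJ)/def2-SVP in the gas phase. The next kind of energy gives a barrier of 20.0 kcal/mol above the separated molecules, in free energy (harmonic, 1 atm) at ωB97M-V/def2-TZVP//B3LYP-D3(BJ)/def2-SVP in the gas phase. A change of standard state gives a barrier of 18.1 kcal/mol above the separated molecules, in free energy (harmonic, 1 M) at ωB97M-V/def2-TZVP//B3LYP-D3(BJ)/def2-SVP in the gas phase.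

The treatment of low modes after Grimme gives each vibration an entropy between that of a harmonic oscillator and that of a free rotor, closer to the rotor the softer the vibration, while zero-point energy and enthalpy stay harmonic. This treatment yields a barrier of 21.5 kcal/mol above the separated molecules, in free energy (low modes after Grimme, 1 atm) at ωB97M-V/def2-TZVP//B3LYP-D3(BJ)/def2-SVP in the gas phase. Its counterpart at the other standard state is a barrier of 19.6 kcal/mol above the separated molecules, in free energy (low modes after Grimme, 1 M) at ωB97M-V/def2-TZVP//B3LYP-D3(BJ)/def2-SVP in the gas phase.

The starting point of the count is a choice as well. The two partners can form a complex, and from that minimum the calculation has a barrier of 13.0 kcal/mol above the complex of the two partners, in electronic energy at ωB97M-V/def2-TZVP//B3LYP-D3(BJ)/def2-SVP in the gas phase. The same zero carries a barrier of 12.5 kcal/mol above the complex of the two partners, in enthalpy at ωB97M-V/def2-TZVP//B3LYP-D3(BJ)/def2-SVP in the gas phase. It also carries a barrier of 14.5 kcal/mol above the complex of the two partners, in free energy (harmonic, 1 atm) at ωB97M-V/def2-TZVP//B3LYP-D3(BJ)/def2-SVP in the gas phase. With the softer treatment of the vibrations there stands a barrier of 14.4 kcal/mol above the complex of the two partners, in free energy (low modes after Grimme, 1 atm) at ωB97M-V/def2-TZVP//B3LYP-D3(BJ)/def2-SVP in the gas phase.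

As for the distance between the two zeros, counted from the complex of the two partners the barrier in electronic energy at B3LYP-D3(BJ)/def2-SVP in the gas phase is 8.6 kcal/mol higher than counted from the separated molecules. The depth of the complex is no sharp number here: in a double-zeta basis close partners borrow each other's basis functions, and that lowers both the complex and the transition state by a few kcal/mol against the separated molecules.

The step ends in the five-membered ring of `COB(OC)C1=CON(c2ccccc2)C1`. The path has a reaction energy that comes to -44.5 kcal/mol between the minima at the two ends of the path, in electronic energy at ωB97M-V/def2-TZVP//B3LYP-D3(BJ)/def2-SVP in the gas phase. The geometry method gives a reaction energy that comes to -44.6 kcal/mol between the minima at the two ends of the path, in electronic energy at B3LYP-D3(BJ)/def2-SVP in the gas phase. The separated species give a reaction energy that comes to -51.2 kcal/mol between the separate, relaxed molecules of the two sides, in electronic energy at ωB97M-V/def2-TZVP//B3LYP-D3(BJ)/def2-SVP in the gas phase. The blind forecast of -36.0 kcal/mol for the reaction energy in electronic energy between the separate, relaxed molecules of the two sides at ωB97M-V/def2-TZVP//B3LYP-D3(BJ)/def2-SVP in the gas phase came out 15.2 kcal/mol too high.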